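In `CC[C:1]#[N+:3][N-:2]C.C1COC([C:4]#[N:7])O1>>CC[c:1]1[n:3][n:2](C)[c:4](C2OCCO2)[n:7]1` the bonds you have to make are C1-N7 and N2-C4. Nothing is broken outright: C1-N3 and N7-C4 are drawn as triple bonds on the left and stand as bonds of the product's ring on the right, a ring of five atoms.

What do we change? Only the group on C4. In `[N:7]#[C:4]C1OCCO1` that is the 1,3-dioxolan-2-yl group, and in `CCC[C:4]#[N:7]` it is the propyl group. The partner `CC[C:1]#[N+:3][N-:2]C` stays the same in both reactions. Notice where the change sits: C4 is itself an atom that takes on a new bond, N2-C4, and it carries the group directly.

That leaves you with open questions. How high is the barrier in each member? Do the two new bonds come along evenly at each transition state? And where does each reaction end?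

For the energies, energies are given in electronic energy at ωB97M-V/def2-TZVP//B3LYP-D3(BJ)/def2-SVP in the gas phase, unless something else is named, and a barrier is counted from the separated molecules. Now take the barrier. Going from the 1,3-dioxolan-2-yl member to the propyl member raises the barrier in electronic energy above the separated molecules at ωB97M-V/def2-TZVP//B3LYP-D3(BJ)/def2-SVP in the gas phase by 4.2 kcal/mol, from 2.6 kcal/mol to 6.8 kcal/mol.

What do you find at the two transition states? To follow the bonds you need one convention: the bond orders are of Wiberg's kind, in the IAO basis, at B3LYP-D3(BJ)/def2-SVP. Start with N2-C4, the bond at the atom carrying the group. Is it ahead of C1-N7? N2-C4 and C1-N7 are about equally far along at the transition state of the 1,3-dioxolan-2-yl member. And with the propyl group on C4? At the transition state of the propyl member, C1-N7 and N2-C4 are about equally far along.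

How do the two members compare in progress? The two members are about the same in the mean share of their change in bond order that the two forming bonds have made, the share of its change in bond order that C1-N7 has made and the share of its change in bond order that N2-C4 has made, all at the transition state. Where on the path do they stand? The transition state is early in both members.

How evenly do the two bonds change? On that score, the synchronicity at the transition state of the 1,3-dioxolan-2-yl member, 0.90, is smaller than that at the transition state of the propyl member, 0.97.

Where does the step end, once the ring has closed? Here the reaction energy in electronic energy between the separate, relaxed molecules of the two sides at ωB97M-V/def2-TZVP//B3LYP-D3(BJ)/def2-SVP in the gas phase for the propyl member, -86.1 kcal/mol, is higher than that for the 1,3-dioxolan-2-yl member, -91.6 kcal/mol.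

One last look at the barriers, and this one is for you to weigh beside the pair you met at the start: the barrier in electronic energy above the separated molecules at B3LYP-D3(BJ)/def2-SVP in the gas phase for the propyl member, 3.7 kcal/mol, is higher than that for the 1,3-dioxolan-2-yl member, -0.9 kcal/mol.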